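Take the two molecules as drawn and look at the groups on the atoms that react: `C[C:2](O)=[O:4].C=[CH:3][CH:8](C)[OH:6]>>C[CH:8]=[O:6].C=[CH:3][C:2](C)(O)[OH:4]`. What changes in this step is this: a carbon-carbon bond forms, a hydrogen-oxygen bond forms, a carbon-carbon bond breaks, a hydrogen-oxygen bond breaks, a carbon-oxygen single bond becomes a double bond and a carbon-oxygen double bond becomes a single bond; the class of this step holds steps that start from two molecules, taken from a public data set and computed anew, that share one pattern of such changes with it. Membership goes by the changing bonds and by which of them share an atom, not by what else the molecules bear; the largest member has 10 non-hydrogen atoms.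

What do you have on the left? One molecule is acetic acid: its carbon C2 bears a methyl group, a hydroxyl group and the double-bonded oxygen O4. The other is a secondary alcohol. Its carbon C8 bears a methyl group, a hydrogen and the oxygen O6, which carries H6. C8 is also joined to C3, the inner carbon of a vinyl group, and C3 bears one hydrogen and the double bond to the methylene end.

Which bonds change? You can pair them off by their labels. C8-C3 breaks and C3-C2 forms, and the vinyl group ends up on C2. O6-H6 breaks and H6-O4 forms, and H6 ends up on O4. C8-O6 rises to a double bond, and C2-O4 drops to a single bond. At the saddle point the reacting atoms form a ring of six atoms: C2, O4, H6, O6, C8 and C3. And on the right? There you have acetaldehyde and a second product whose C2 now bears the vinyl group, a methyl group and two hydroxyl groups.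

Both barriers are electronic energies in the gas phase, counted from the separated molecules, on geometries from B3LYP-D3(BJ)/def2-SVP. From M06-2X/def2-TZVP to ωB97M-V/def2-TZVP this step's barrier goes from 59.6 kcal/mol to 61.7 kcal/mol: by +2.1 kcal/mol. The 119 steps of its class computed alike show +1.4 kcal/mol in the median for that change, eight of ten between -0.2 kcal/mol and +2.2 kcal/mol: this step lies inside that span. The class's median move, +1.4 kcal/mol, is smaller than the allowance, so it is the allowance that counts; for a next step computed alike expect the barrier at ωB97M-V/def2-TZVP within 1.6 kcal/mol of its barrier at M06-2X/def2-TZVP plus the class's median: the sum lay that near in eight of ten or more of the steps counted. With nothing added this step's barriers at M06-2X/def2-TZVP and at ωB97M-V/def2-TZVP lie 2.1 kcal/mol apart; the sum with the median, 61.0 kcal/mol, is 0.7 kcal/mol off, within the allowance. This step is one of the 119 steps counted.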